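`C=[C:9]1[O:8][C:6]1(CC)[CH2:2]N`

Two groups share C6 in `C=[C:9]1[O:8][C:6]1(CC)[CH2:2]N`: an ethyl group and the methylene carbon C2, which bears an amino group. The reaction as drawn is `C=[C:9]1[O:8][C:6]1(CC)[CH2:2]N>>C=[C:9]([CH2:2]N)[C:6](CC)=[O:8]`.

The steps of one class all share one pattern of changing bonds between the same elements; in this step a carbon-carbon bond forms, a carbon-carbon bond breaks, a carbon-oxygen bond breaks and a carbon-oxygen single bond becomes a double bond; the members are steps that start from one molecule, taken from two public data sets and computed anew. The sorting looks at the changing bonds and at which of them share an atom, at nothing beyond in the molecule; the members hold up to 10 non-hydrogen atoms.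

What does the reactant's ring look like? C6, O8 and C9 close a three-membered ring, with the oxygen between the two carbons. C6 carries no hydrogen: its four bonds go to O8, C9, C2 and the ethyl group. C9 has three neighbours: O8, C6 and, outside the ring, a terminal methylene carbon joined to it by a double bond. C2 carries two hydrogens and the amino group.

Which bonds change, and between which atoms? C2-C6 breaks and C2-C9 forms, which takes C2 and its amino group from one ring carbon to the other. In the same step C9-O8 breaks, which opens the ring, and C6-O8 rises to a double bond.

What do the reacting atoms make up at the saddle point? C2, C6, C9 and O8 form a ring of four atoms there.

What is new in `C=[C:9]([CH2:2]N)[C:6](=[O:8])CC`? It is an open-chain ketone: C6 is now the carbonyl carbon, bearing the doubly bonded O8 and the ethyl group, and C9 now bears C2 with its amino group.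

Both barriers count from the minimum at the reactant end of the path, at B3LYP-D3(BJ)/def2-SVP, with geometries and harmonic frequencies of that level, as an ideal gas at 298.15 K and 1 atm; in this class one molecule passes through the saddle point. The Gibbs free energy of activation is the electronic barrier plus the changes in zero-point energy and thermal enthalpy, plus the entropy term, which is minus the temperature times the change in entropy. This step's barrier: 62.0 kcal/mol in electronic energy, 58.6 kcal/mol in free energy; the correction is -3.4 kcal/mol. Taken alone the entropy term amounts to -0.2 kcal/mol; with one molecule, translation is kept and rotation nearly so, and what changes is vibration. Counted over 101 of the class's steps, the correction has a median of -2.6 kcal/mol; the middle four fifths reach from -4.7 kcal/mol to -1.3 kcal/mol; the step told here lies inside that range. On a further step of the class take 2.6 kcal/mol off the electronic barrier and keep a margin of 2.1 kcal/mol: that held in at least four of five counted steps. Applied here the rule yields 59.4 kcal/mol, the calculation 58.6 kcal/mol; that leaves 0.8 kcal/mol, which is inside the margin.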